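Frontier orbitals first, which needs names for the two molecules: partner A is `[N-:2]=[N+:5]=[N:6]c1ccc(Cl)cc1`, which bears N2, N5 and N6, and partner B is `C[C:9](C)=[CH:7]OC(F)(F)F`, which bears C7 and C9. Partner A has the HOMO of partner A at -6.4 eV at B3LYP-D3(BJ)/def2-SVP and the LUMO of partner A at -1.3 eV at B3LYP-D3(BJ)/def2-SVP. Partner B has the HOMO of partner B at -6.8 eV at B3LYP-D3(BJ)/def2-SVP and the LUMO of partner B at 0.2 eV at B3LYP-D3(BJ)/def2-SVP. Two pairings of a filled and an empty orbital run across the partners, and the question is which pair lies closer in energy. The gap from the HOMO of partner B to the LUMO of partner A at B3LYP-D3(BJ)/def2-SVP, 5.4 eV, is smaller than the gap from the HOMO of partner A to the LUMO of partner B at B3LYP-D3(BJ)/def2-SVP, 6.6 eV.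

Now the drawing itself, atom by atom: `Clc1ccc([N:6]=[N+:5]=[N-:2])cc1.C[C:9](C)=[CH:7]OC(F)(F)F>>C[C:9]1(C)[N:2]=[N:5][N:6](c2ccc(Cl)cc2)[C@@H:7]1OC(F)(F)F`. The step drawn here, read from left to right, is a 1,3-dipolar cycloaddition of an azide to an alkene.

Two bonds form, N6-C7 and N2-C9. The ring that closes holds five atoms: N2, N5, N6, C7 and C9. N6 is the azide nitrogen bonded to the chlorophenyl ring, N5 is the central nitrogen with the formal plus charge, and N2 is the terminal nitrogen with the formal minus charge. C7 carries one hydrogen and the trifluoromethoxy group, attached through its oxygen. C9 carries two methyl groups. So the carbon with the oxygen substituent ends up on the aryl-bearing nitrogen, and the carbon with the two methyl groups ends up on the terminal nitrogen. N6-N5 drops to a single bond, and C7-C9 drops to a single bond. In the product, N2 and N5 are joined by a double bond and the formal charges are gone.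

Note to self on terms: by bond order is meant the Wiberg bond order in the IAO basis, by charge the IAO charge, at B3LYP-D3(BJ)/def2-SVP. What is open: how far has each new bond come at the transition state, where does that point lie between the two ends, do the bonds change in one go or in stages, which partner gives electrons, and how high is the climb?

With the five reacting atoms in a ring, the optimised transition state has 2.19 Å for N6-C7 and 2.09 Å for N2-C9 at the transition state. The yardstick is an N6-C7 distance of 1.43 Å at the product end of the path and an N2-C9 distance of 1.49 Å. In bond order, the saddle point has N6-C7 with a bond order of 0.30 at the transition state and N2-C9 with a bond order of 0.37. N6-C7 has covered 30% of the way to its product bond order, and N2-C9 has covered 39% of the way to its product bond order. The bonds of the two starting molecules stand at N6-N5 with a bond order of 1.36, C7-C9 with a bond order of 1.45 and N2-N5 with a bond order of 2.08. On average the two forming bonds stand at 34% of their change in bond order, and the transition state is early. As for stages, along the path the bonds change in one stage.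

Which partner gives electrons? Partner B has given up 0.09 e of charge at the transition state, and partner A has taken up 0.09 e of charge at the transition state.

Energies last. Here the level is ωB97M-V/def2-TZVP//B3LYP-D3(BJ)/def2-SVP in the gas phase, energies are told in electronic energy and a barrier is measured from the separated molecules, save where something else is named. The climb comes out as a 21.5 kcal/mol barrier at ωB97M-V/def2-TZVP//B3LYP-D3(BJ)/def2-SVP in the gas phase, in electronic energy, above the separated molecules. The step ends with a reaction energy of -34.0 kcal/mol at ωB97M-V/def2-TZVP//B3LYP-D3(BJ)/def2-SVP in the gas phase, in electronic energy, between the separate, relaxed molecules of the two sides.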